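The forecaster pictured a closed loop of reacting atoms on seeing `N[C:2](O)([N:1]=[C:8]=O)[CH2:3][OH:7]`, and it thought that the hydroxyl hydrogen would pass to the isocyanate nitrogen while formaldehyde leaves. What the drawn structures require is plain enough. O7-H7 breaks and N1-H7 forms. C2-C3 breaks, which sets free `C=O`. C2-C8 forms, and that closes the three-membered ring of `N[C:2]1(O)[NH:1][C:8]1=O`, made up of C2, C8 and N1. The reacting atoms form a ring of six at the transition state.

The forecaster reasoned that the small ring would place the products at a high energy. It argued that the amino and hydroxyl groups on C2 would do nothing to steady the negative charge expected there as the carbon-carbon bond stretches. The forecaster thought that the carbonyl group growing at C3 and the transfer of the hydrogen to nitrogen would help, but that neither would pay for closing the ring. From this a costly climb was expected. The forecaster reasoned that the ring could close only once C2 had taken on carbanion character, so that C2-C3 should be stretched a good way toward rupture at the saddle point. The hydrogen was expected to sit roughly midway between oxygen and nitrogen. The forecaster judged that the costly products would pull the saddle point toward their side, so that the transition state should be late.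

Now to the optimised structures, beginning with the carbon-carbon bond that has to go. The starting molecule has a C2-C3 distance of 1.54 Å at the reactant end of the path. At the saddle point the calculation finds a C2-C3 distance of 2.36 Å at the transition state. On this length, the forecast of 2.10 Å for C2-C3 is 0.26 Å shorter than the calculated value.

The hydrogen comes next. It starts from an O7-H7 distance of 0.97 Å at the reactant end of the path. The saddle point shows an O7-H7 distance of 1.63 Å at the transition state, and on the nitrogen side an N1-H7 distance of 1.07 Å. The forecast of 1.20 Å for O7-H7 is 0.43 Å shorter than the calculated value.

That leaves the bond that closes the ring. The computed structure has a C2-C8 distance of 1.92 Å, set against a C2-C8 distance of 1.49 Å at the product end of the path. The saddle point carries a single imaginary frequency of 731i cm-1. In that motion C2-C8 makes up 42% of the stretching of the four forming and breaking bonds in the imaginary mode, and C2-C3 makes up 37% of the stretching of the four forming and breaking bonds in the imaginary mode.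

How far has each bond come by then? A word on the measure used: the charges are IAO charges and the bond orders are of Wiberg's kind, in the IAO basis, at B3LYP-D3(BJ)/def2-SVP. For the hydrogen's old bond, O7-H7 stands at 91% of its change in bond order at the transition state, and for its new one, N1-H7 stands at 86% of its change in bond order. For the two carbon-carbon bonds, C2-C3 stands at 74% of its change in bond order, while C2-C8 stands at 46% of its change in bond order. Over the whole set, on average the four forming and breaking bonds stand at 74% of their change in bond order. As to where the saddle point lies between the two ends, the blind forecast that the transition state would be late holds: the transition state is late.

The way the events are spread over the path can be said briefly: the path runs in one stage, and along the path O7-H7 and N1-H7 change together. For the ring closure, along the path C2-C8 lags behind O7-H7.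

The energies remain, and they need a convention: the level is ωB97M-V/def2-TZVP//B3LYP-D3(BJ)/def2-SVP in the gas phase and the energies are given in electronic energy, unless something else is named; a barrier is counted from the minimum at the reactant end of the path. The overall change from one end to the other comes out as a 51.8 kcal/mol reaction energy in electronic energy between the minima at the two ends of the path at ωB97M-V/def2-TZVP//B3LYP-D3(BJ)/def2-SVP in the gas phase. For the climb itself, two other functionals were tried on the same structures. One yields an 89.8 kcal/mol barrier in electronic energy above the minimum at the reactant end of the path at B3LYP-D3(BJ)/def2-SVP in the gas phase. Another yields a 96.8 kcal/mol barrier in electronic energy above the minimum at the reactant end of the path at M06-2X/def2-TZVP//B3LYP-D3(BJ)/def2-SVP in the gas phase. The reference result is a 97.4 kcal/mol barrier in electronic energy above the minimum at the reactant end of the path at ωB97M-V/def2-TZVP//B3LYP-D3(BJ)/def2-SVP in the gas phase. For the height of this climb, the blind forecast of 50.0 kcal/mol for the barrier in electronic energy above the minimum at the reactant end of the path at ωB97M-V/def2-TZVP//B3LYP-D3(BJ)/def2-SVP in the gas phase lies 47.4 kcal/mol under the calculated value.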